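In `c1ccc(-c2c[c:5]([O:4][CH2:6][CH:10]=[CH2:9])[cH:1][cH:7][cH:11]2)cc1>>C1=C(c2ccccc2)[CH:11]=[CH:7][C@H:1]([CH2:9][CH:10]=[CH2:6])[C:5]1=[O:4]`, the bond C1-C9 has to be made and the bond O4-C6 has to be broken. As drawn, from left to right, this step is a Claisen-type [3,3]-sigmatropic rearrangement of an allyl vinyl or allyl aryl ether, sulfide or amine.

On the left, the ring carbon C5 carries O4, O4 carries the chain C6, C10, C9, and C1 is the ring carbon next to C5. On the right, C1 carries C9 and a hydrogen. C5-O4 rises to a double bond, C6-C10 rises to a double bond, and C10-C9 drops to a single bond. In the ring, C1-C5 and C1-C7 each drop to a single bond, and C7-C11 rises to a double bond.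

The saddle point and the minima on both sides were optimised at B3LYP-D3(BJ)/def2-SVP in gas phase. At the saddle point six of the labelled atoms form a ring, and they lie roughly as in the boat form of cyclohexane. Every other level below is a single point on those structures.

How high is the barrier at the level of these structures, and what does the step cost from end to end? Unless the sentence names something else, read every energy as electronic energy at B3LYP-D3(BJ)/def2-SVP in the gas phase and every barrier as measured from the reactant at its lowest located minimum. The calculation arrives at a barrier of 38.4 kcal/mol at B3LYP-D3(BJ)/def2-SVP in the gas phase, in electronic energy, above the reactant at its lowest located minimum and a reaction energy of 10.3 kcal/mol at B3LYP-D3(BJ)/def2-SVP in the gas phase, in electronic energy, between the reactant and the product, each at its lowest located minimum.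

What happens to the barrier when only the basis set changes? One single point on these structures returns a barrier of 36.0 kcal/mol at B3LYP-D3(BJ)/def2-TZVP//B3LYP-D3(BJ)/def2-SVP in the gas phase, in electronic energy, above the reactant at its lowest located minimum and a reaction energy of 9.1 kcal/mol at B3LYP-D3(BJ)/def2-TZVP//B3LYP-D3(BJ)/def2-SVP in the gas phase, in electronic energy, between the reactant and the product, each at its lowest located minimum. Going from B3LYP-D3(BJ)/def2-SVP to B3LYP-D3(BJ)/def2-TZVP//B3LYP-D3(BJ)/def2-SVP, in electronic energy in the gas phase, lowers the barrier, counted from the reactant at its lowest located minimum, by 2.4 kcal/mol.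

And with a different basis set again? This single point comes to a barrier of 36.9 kcal/mol at B3LYP-D3(BJ)/6-31G(d)//B3LYP-D3(BJ)/def2-SVP in the gas phase, in electronic energy, above the reactant at its lowest located minimum and a reaction energy of 9.4 kcal/mol at B3LYP-D3(BJ)/6-31G(d)//B3LYP-D3(BJ)/def2-SVP in the gas phase, in electronic energy, between the reactant and the product, each at its lowest located minimum. Going from B3LYP-D3(BJ)/def2-SVP to B3LYP-D3(BJ)/6-31G(d)//B3LYP-D3(BJ)/def2-SVP, in electronic energy in the gas phase, lowers the barrier, counted from the reactant at its lowest located minimum, by 1.5 kcal/mol.

What does that same basis set give with the dispersion term taken off? Here the step shows a barrier of 39.5 kcal/mol at B3LYP/6-31G(d)//B3LYP-D3(BJ)/def2-SVP in the gas phase, in electronic energy, above the reactant at its lowest located minimum and a reaction energy of 9.5 kcal/mol at B3LYP/6-31G(d)//B3LYP-D3(BJ)/def2-SVP in the gas phase, in electronic energy, between the reactant and the product, each at its lowest located minimum. Going from B3LYP-D3(BJ)/def2-SVP to B3LYP/6-31G(d)//B3LYP-D3(BJ)/def2-SVP, in electronic energy in the gas phase, raises the barrier, counted from the reactant at its lowest located minimum, by 1.1 kcal/mol.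

Now the functional changes, and the basis set of the geometry stays. What stands there? The step now has a barrier of 42.3 kcal/mol at PBE0-D3(BJ)/def2-SVP//B3LYP-D3(BJ)/def2-SVP in the gas phase, in electronic energy, above the reactant at its lowest located minimum and a reaction energy of 10.1 kcal/mol at PBE0-D3(BJ)/def2-SVP//B3LYP-D3(BJ)/def2-SVP in the gas phase, in electronic energy, between the reactant and the product, each at its lowest located minimum. Going from B3LYP-D3(BJ)/def2-SVP to PBE0-D3(BJ)/def2-SVP//B3LYP-D3(BJ)/def2-SVP, in electronic energy in the gas phase, raises the barrier, counted from the reactant at its lowest located minimum, by 3.9 kcal/mol.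

The remaining level changes functional and basis set at once. How high is the barrier there? The saddle point now stands at a barrier of 46.9 kcal/mol at M06-2X/def2-TZVP//B3LYP-D3(BJ)/def2-SVP in the gas phase, in electronic energy, above the reactant at its lowest located minimum, and the step as a whole has a reaction energy of 12.3 kcal/mol at M06-2X/def2-TZVP//B3LYP-D3(BJ)/def2-SVP in the gas phase, in electronic energy, between the reactant and the product, each at its lowest located minimum. Going from B3LYP-D3(BJ)/def2-SVP to M06-2X/def2-TZVP//B3LYP-D3(BJ)/def2-SVP, in electronic energy in the gas phase, raises the barrier, counted from the reactant at its lowest located minimum, by 8.5 kcal/mol.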